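Start with the bonds to be made and broken, and read their labels off `[N-:5]=[N+:2]=[O:6].CCCC[C:8]#[CH:7]>>CCCC[c:8]1[n:5][n:2][o:6][cH:7]1`. As drawn, from left to right, this step is a 1,3-dipolar cycloaddition of nitrous oxide to an alkyne. What stands on the left? One molecule is nitrous oxide, an open chain of N5, N2 and O6, drawn with a negative formal charge on N5 and a positive one on N2. The other is a terminal alkyne: C7 and C8 share the triple bond, C7 carries a hydrogen and C8 a butyl chain. What stands on the right? One molecule, a five-membered ring running O6, N2, N5, C8, C7 and back to O6. Which bonds are new? O6-C7 and N5-C8: the oxygen end of the chain joins the carbon bearing the hydrogen, and the nitrogen end joins the carbon bearing the butyl chain. Which are gone? As drawn, no link between two atoms is lost. C7-C8 is drawn triple on the left and as a ring bond on the right; N2-N5 and O6-N2 are drawn double on the left and as ring bonds on the right. Each reaction energy is taken between the separate, relaxed molecules of the two sides; the energies are electronic, in the gas phase; both levels are run on one set of geometries, from B3LYP-D3(BJ)/def2-SVP. This step's reaction energy reads -44.5 kcal/mol at B3LYP-D3(BJ)/def2-SVP and -39.0 kcal/mol at B3LYP-D3(BJ)/def2-TZVP: the reaction energy shifts by +5.5 kcal/mol. For this class (119 counted steps), the shift has its median at +5.8 kcal/mol; +5.3 kcal/mol to +6.3 kcal/mol holds eight of ten; this step, one of those counted, lies inside that span. Given a further step of the class, add 5.8 kcal/mol to the value at B3LYP-D3(BJ)/def2-SVP, and the result estimates that step's reaction energy at B3LYP-D3(BJ)/def2-TZVP, allowing 0.5 kcal/mol, that span's farthest reach from its median; what the margin covers is the shift's spread among the counted steps, not the error of either level. For this step the rule yields -44.5 kcal/mol plus 5.8 kcal/mol, that is -38.7 kcal/mol, against -39.0 kcal/mol at B3LYP-D3(BJ)/def2-TZVP; the two values lie 0.3 kcal/mol apart, inside the margin; if the 5.8 kcal/mol is left out, the gap comes to 5.5 kcal/mol.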